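`C[C:6](C)=[N+:1]=[N-:8].C[C:4](C)=[CH2:9]>>C[C:6]1(C)[N:1]=[N:8][CH2:9][C:4]1(C)C`

`C[C:6](C)=[N+:1]=[N-:8].C[C:4](C=O)=[CH2:9]>>C[C:6]1(C)[N:1]=[N:8][CH2:9][C@@:4]1(C)C=O`

One class holds both reactions shown: taken from left to right as drawn, either one is a 1,3-dipolar cycloaddition of a diazo compound to an alkene.

The single change between the two structures is one group on C4: the methyl member carries a methyl group there, beside a second methyl group that both members share, and the formyl member carries a formyl group in its place. On the left-hand side of each reaction stand two molecules. One is the diazo compound, common to both members: C6 bears two methyl groups and is doubly bonded to N1, N1 is doubly bonded to N8, and N1 and N8 carry positive and negative formal charges. The other is the alkene, with C4 doubly bonded to the methylene end C9. On the right-hand side stands one molecule, a ring of five atoms running C6, N1, N8, C9, C4. Two bonds are new on that side in both members: C6-C4 and N8-C9. C6-N1 drops to a single bond, C4-C9 drops to a single bond, and the formal charges are gone. The changed group sits directly on C4, an atom whose bonds change: on the left-hand side on an alkene carbon, on the right-hand side on a ring carbon bonded to C6 and C9.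

Only the medium changes; the reaction energies stay electronic and at B3LYP-D3(BJ)/def2-SVP; two reaction energies within 1.0 kcal/mol of each other are too close to call; otherwise the more negative one is named as the lower; in the solvent model no structure is relaxed again: reactants and products stand as optimised in the gas phase; either member's reaction energy is a difference between the separate, relaxed molecules of the two sides: right-hand side less left-hand side.

In the gas phase the methyl member shows a reaction energy of -31.2 kcal/mol, the formyl member one of -28.7 kcal/mol; the difference comes to 2.5 kcal/mol, and the lower value belongs to the methyl member.

In a conductor-like polarizable continuum model of acetonitrile the reaction energy of the methyl member is -33.2 kcal/mol and that of the formyl member -30.3 kcal/mol; the methyl member's reaction energy is the lower of the two, by 2.9 kcal/mol.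

On paper, the formyl member's reaction forwards and the methyl member's backwards add up to an exchange, whose energy is the formyl member's reaction energy less the methyl member's.

On going from the gas phase to the conductor-like model of acetonitrile the reaction energy of the methyl member shifts by -2.0 kcal/mol, the one of the formyl member by -1.6 kcal/mol; the difference was +2.5 kcal/mol and becomes +2.9 kcal/mol: a change of 0.4 kcal/mol.

From 150 reactions of this class 132 pairs were formed and counted: one reaction energy shifts by 1.6 kcal/mol and a pair's difference by 0.6 kcal/mol (median sizes); in eight pairs out of ten the difference changes by 1.3 kcal/mol at most; a lower member is named in the gas phase in 92 pairs; in the conductor-like model of acetonitrile that member stays lower in 84, gives way in none, and the call is too close in 8; that count includes this pair.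

Given a further pair from this class, estimate the difference in the conductor-like model of acetonitrile by the one in the gas phase; eight times out of ten the two lie within 1.3 kcal/mol; of the 92 ranked pairs the ranking survives in 84; single reaction energies are shifted at least twice as much, 1.6 kcal/mol against 0.6 kcal/mol in the median; the accuracy of the continuum model is not what these counts test.

This pair: a change of 0.4 kcal/mol in the difference, within the 1.3 kcal/mol that covers eight pairs in ten; and the methyl member keeps the lower reaction energy from the gas phase to the conductor-like model of acetonitrile.

How often such an estimate holds was counted on some computed cases of the class; for further cases it may hold less often.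

The gas-phase reaction energies are better taken from ωB97M-V/def2-TZVP, which on the same geometries gives -39.2 kcal/mol for the methyl member and -36.7 kcal/mol for the formyl member.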